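What has to be known before anything can be said about this step? The forecaster could see the structures, the bonds that change, the level and the medium; it could see no energy, no length and no bond order from the calculation. The reaction as drawn is `C1C[C:2](=[CH2:4])[C:7]1=[CH2:8].N#Cc1cccc([CH:6]=[O:3])c1>>N#Cc1cccc([C@@H:6]2[CH2:8][C:7]3=[C:2](CC3)[CH2:4][O:3]2)c1`. As drawn, from left to right, this step is a hetero-Diels-Alder reaction of a diene with a heterodienophile. Partner A is `[CH2:8]=[C:7]1CC[C:2]1=[CH2:4]`, which bears C2, C4, C7 and C8, and partner B is `N#Cc1cccc([CH:6]=[O:3])c1`, which bears O3 and C6.

Start with what the drawing settles. Partner A carries a four-membered ring. Two neighbouring atoms of that ring, C2 and C7, each bear a methylene group: C4 stands on C2, and C8 stands on C7. Partner B carries a carbonyl group, with C6 double-bonded to O3, on a benzene ring that has a cyano group in the meta position. Two bonds form, C8-C6 and C4-O3, and they close a new ring of six atoms. C7-C2 rises to a double bond. C8-C7, C2-C4 and C6-O3 each drop to a single bond.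

What could be reasoned from this alone? The forecaster reasoned that the four-membered ring locked the diene and kept C4 and C8 close to where they had to be. Such a diene should pay no conformational penalty. Uncatalysed carbonyl partners should be sluggish, and the four-membered ring should give no extra push. The barrier should reflect both influences. The cyano group should pull electron density from the ring and from C6. The forecaster reasoned that this pull and the polarised carbonyl would let the carbon-carbon bond form ahead of the carbon-oxygen bond. The forecaster mistook oxygen for the less nucleophilic end, though in a carbonyl group it is the more nucleophilic one, and reasoned that C4-O3 should stay the longer of the two contacts at the transition state. The step should release energy and should stay asynchronous without becoming stepwise. The forecaster concluded that the transition state would be central overall.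

How high is the climb, then? The setting, unless another is named: electronic energy, ωB97M-V/def2-TZVP//B3LYP-D3(BJ)/def2-SVP, the gas phase, with a barrier measured from the separated molecules. Level after level on the same structures (the saddle point and the minima on both sides, from B3LYP-D3(BJ)/def2-SVP), the barrier in electronic energy above the separated molecules in the gas phase reads 17.5 kcal/mol at B3LYP-D3(BJ)/def2-SVP, 20.4 kcal/mol at M06-2X/6-311+G(d,p), 18.7 kcal/mol at M06-2X/6-31G(d), 17.5 kcal/mol at PBE0-D3(BJ)/def2-TZVP and 22.6 kcal/mol at ωB97M-V/def2-TZVP. The blind forecast of 26.0 kcal/mol for the barrier in electronic energy above the separated molecules at ωB97M-V/def2-TZVP//B3LYP-D3(BJ)/def2-SVP in the gas phase was 3.4 kcal/mol too high.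

What goes into that climb? The 28.4 kcal/mol of electronic energy to distort partner A, the 16.4 kcal/mol of electronic energy to distort partner B and the electronic interaction energy of -27.3 kcal/mol between them add up to the barrier of 17.5 kcal/mol in electronic energy above the separated molecules at B3LYP-D3(BJ)/def2-SVP in the gas phase. And what lies at the other end of the path? Between the two sides the step shows a -21.9 kcal/mol reaction energy at ωB97M-V/def2-TZVP//B3LYP-D3(BJ)/def2-SVP in the gas phase, in electronic energy, between the separate, relaxed molecules of the two sides. How many stages separate those ends? Along the path the bonds change in one stage.

Next comes the question of how close the reacting atoms have come. The finished ring supplies the reference, with C8-C6 at 1.54 Å at the product end of the path and C4-O3 at 1.43 Å. For the carbon-carbon contact, the optimised saddle point has C8-C6 at 2.01 Å at the transition state. The forecast of 2.10 Å for C8-C6 was 0.09 Å too long, which counts as a hit. The oxygen end of the same structure shows C4-O3 at 2.00 Å, and the forecast of 2.40 Å for C4-O3 was 0.40 Å too long.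

Lengths alone leave open how much bonding has changed, so a second measure is needed. By bond order is meant the Wiberg bond order in the IAO basis, by charge the IAO charge, at B3LYP-D3(BJ)/def2-SVP. The saddle point carries a bond order of 0.51 for C8-C6 at the transition state and a bond order of 0.39 for C4-O3. Among the bonds of the old skeleton, the same structure has a bond order of 1.39 for C7-C2, a bond order of 1.34 for C8-C7 and a bond order of 1.42 for C2-C4. The carbonyl bond stands at a bond order of 1.38 for C6-O3.

Which way does charge travel on the way there? Partner A has given up 0.26 e of charge at the transition state, and partner B has taken up 0.26 e of charge at the transition state. The orbitals of the separate partners bear on the same question: the gap from the HOMO of partner A to the LUMO of partner B at B3LYP-D3(BJ)/def2-SVP, 3.7 eV, is smaller than the gap from the HOMO of partner B to the LUMO of partner A at B3LYP-D3(BJ)/def2-SVP, 6.5 eV.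

One question remains: where on the path does the saddle point stand? Measured against both ends, C8-C6 stands at 51% of its change in bond order at the transition state, and C4-O3 stands at 41% of its change in bond order. On average the two forming bonds stand at 46% of their change in bond order, with a synchronicity of 0.89 at the transition state. The blind forecast that the transition state would be central holds: the transition state is central.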